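Student: How high is the barrier when the ring of `O=C1CC=C(O)O1` contracts to `O=C(O)C1CC1=O`, and what does the transition state look like?

Tutor: Let us start with what a forecaster had to go on. It saw the two drawn structures, the bonds that change, and the level and medium of the calculation that was to come. It saw no energy, no length and no bond order. Here is the reaction with its labels: `O=[C:5]1C[CH:7]=[C:1](O)[O:8]1>>O=[C:5]1C[CH:7]1[C:1](O)=[O:8]`.

Read the drawing yourself. The reactant is a ring of five atoms in which the ring oxygen O8 joins the carbonyl carbon C5 to C1. C1 bears a hydroxyl group and is drawn with a double bond to C7. In the product C5 sits in a ring of three atoms, and C1 stands outside that ring as the carbon of a carboxylic acid group. To get there, C5-O8 breaks and C5-C7 forms. The acyl carbon passes from the oxygen end to the carbon end of the unit made of O8, C1 and C7. The reacting atoms C5, O8, C1 and C7 form a ring of four atoms at the transition state.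

Now the forecast. The forecaster reasoned that an acyl shift of this kind would suffer from poor orbital alignment. It pictured a stretched acyl-oxygen bond, with C7 expected to act as an internal nucleophile toward C5. The forecaster judged that the product should lie high above the reactant, since a small-ring ketone would replace an ordinary lactone. From this the forecaster concluded that the barrier would be high and that the transition state would be late. For the geometry it expected both partial bonds to be long, and it guessed that C5-O8 would be the slightly shorter of the two because the oxygen should still be partly attached.

Then the calculation, beginning with geometry. On the forming side, the optimised saddle point has a C5-C7 distance of 2.02 Å at the transition state, against a C5-C7 distance of 1.50 Å at the product end of the path. The blind forecast of 2.05 Å for C5-C7 at the transition state is 0.03 Å longer than the calculated value and counts as a hit. The breaking bond starts from a C5-O8 distance of 1.39 Å at the reactant end of the path and reaches a C5-O8 distance of 2.26 Å at the transition state. As to this second length, the forecast of 1.95 Å for C5-O8 is 0.31 Å shorter than the calculated value.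

Lengths alone leave open how far each bond has come, and bond orders speak to that. A word on terms: by bond order is meant the Wiberg bond order in the IAO basis, by charge the IAO charge, at B3LYP-D3(BJ)/def2-SVP. Counted in this way, C5-C7 stands at 39% of its change in bond order at the transition state, while C5-O8 stands at 84% of its change in bond order. On average the two forming and breaking bonds stand at 61% of their change in bond order. On the position of the saddle point along the path, the blind forecast that the transition state would be late holds: the transition state is late.

Last, your question about the height. The convention comes ahead of any energy: what follows is electronic energy at ωB97M-V/def2-TZVP on geometries from B3LYP-D3(BJ)/def2-SVP in the gas phase wherever nothing else is named, with each barrier counted from the minimum at the reactant end of the path. The two ends of the path are separated by a 20.3 kcal/mol reaction energy in electronic energy between the minima at the two ends of the path at ωB97M-V/def2-TZVP//B3LYP-D3(BJ)/def2-SVP in the gas phase. Two other functionals can be asked on the same geometries, and they return a 39.4 kcal/mol barrier in electronic energy above the minimum at the reactant end of the path at B3LYP-D3(BJ)/def2-SVP in the gas phase and a 41.9 kcal/mol barrier in electronic energy above the minimum at the reactant end of the path at M06-2X/def2-TZVP//B3LYP-D3(BJ)/def2-SVP in the gas phase. The third functional puts the climb at a 40.4 kcal/mol barrier in electronic energy above the minimum at the reactant end of the path at ωB97M-V/def2-TZVP//B3LYP-D3(BJ)/def2-SVP in the gas phase. For the barrier, then, the blind forecast of 55.0 kcal/mol for the barrier in electronic energy above the minimum at the reactant end of the path at ωB97M-V/def2-TZVP//B3LYP-D3(BJ)/def2-SVP in the gas phase lies 14.6 kcal/mol over the calculated value.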